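`O=c1o[cH:2][cH:5][c:6](C(F)(F)F)[cH:8]1.FC(F)(F)[C:9]#[CH:4]>>O=C1O[C@H:2]2[CH:5]=[C:6](C(F)(F)F)[C@@H:8]1[CH:4]=[C:9]2C(F)(F)F`

`O=c1o[cH:2][cH:5][c:6](C(F)(F)F)[cH:8]1.CS[C:9]#[CH:4]>>CS[C:9]1=[CH:4][C@H:8]2C(=O)O[C@@H:2]1[CH:5]=[C:6]2C(F)(F)F`

Read from left to right, both reactions drawn here are of one class: each is a Diels-Alder reaction of a 2-pyrone with an alkyne.

Same in both: the pyrone, a six-membered ring of five carbons and one oxygen, with a carbonyl carbon beside the ring oxygen. Its four labelled carbons run C2, C5, C6, C8 around the ring, with C2 bonded to the ring oxygen and C8 to the carbonyl carbon. A trifluoromethyl group stands on C6 in both reactions. The other partner is a terminal alkyne in both, C9 triple-bonded to C4, with a hydrogen on C4.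

Bond changes, shared by the two: C8-C4 forms and C2-C9 forms, and no bond breaks as drawn. C5-C2 drops to a single bond, C8-C6 drops to a single bond, C6-C5 rises to a double bond, and C4-C9 drops from triple to double.

One group differs, and it sits on C9. In the trifluoromethyl member, C9 carries another trifluoromethyl group, attached through its carbon. In the methylthio member, C9 carries a methylthio group, attached through sulfur. C9 gains a bond in the reaction: the changed group stands directly on a reacting atom.

Each product is a bridged bicyclic lactone. C2 and C8 are the bridgeheads, linked by three two-atom bridges: the ring oxygen with the carbonyl carbon, C5 with C6, and C9 with C4.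

One set of geometries, from B3LYP-D3(BJ)/def2-SVP, serves both levels; gaps of 1.0 kcal/mol or less are left uncalled; for either member a barrier is the height above the separated molecules; the numbers compared are electronic energies in the gas phase. At B3LYP/def2-SVP, the trifluoromethyl member has a barrier of 22.9 kcal/mol and the methylthio member one of 24.1 kcal/mol: the two lie 1.2 kcal/mol apart, and the trifluoromethyl member has the lower barrier. The trifluoromethyl member comes to a barrier of 14.2 kcal/mol at B3LYP-D3(BJ)/def2-SVP, the methylthio member to one of 14.9 kcal/mol: the two lie 0.7 kcal/mol apart, too close to call. The trifluoromethyl member's barrier moves by -8.7 kcal/mol from B3LYP/def2-SVP to B3LYP-D3(BJ)/def2-SVP, the methylthio member's by -9.2 kcal/mol; the gap between the two, counted as the methylthio member's barrier less the trifluoromethyl member's, changes from +1.2 kcal/mol to +0.7 kcal/mol, by 0.5 kcal/mol. Taking the counted pairs of the class together, 533 pairs of 315 reactions, the sizes of the moves have these medians: 9.3 kcal/mol for a barrier, 0.9 kcal/mol for a gap; for eight of ten gaps the move is 2.0 kcal/mol or less; counted over the 329 pairs whose gap is called at B3LYP/def2-SVP: the same order at B3LYP-D3(BJ)/def2-SVP in 238, the other order in 6, too close to call in 85; this pair is among those counted. When a further pair of the class is taken up, the gap at B3LYP/def2-SVP stands for the gap at B3LYP-D3(BJ)/def2-SVP, give or take 2.0 kcal/mol in eight cases of ten; the barriers themselves move at least twice as far: 9.3 kcal/mol in the median against 0.9 kcal/mol; these numbers are on the change of level alone, not on how true either level is. This pair's own move of the gap, 0.5 kcal/mol, lies within the 2.0 kcal/mol of eight in ten; the order of the two is called at B3LYP/def2-SVP and too close to call at B3LYP-D3(BJ)/def2-SVP.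

How often such an estimate holds was counted on some computed cases of the class; for further cases it may hold less often.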